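`C/[C:3](C#N)=[C:7](\[OH:1])[C:4](N)=O`

Let us begin with the bonds. C4-C3 forms and C7-C4 breaks, and both events belong to the same step. We write the starting material as `C/[C:3](C#N)=[C:7](\[OH:1])[C:4](N)=O` and read off what is attached where. C7 carries the hydroxyl oxygen O1 and the amide carbon C4, and it is drawn with a double bond to C3. C3 holds a methyl group and a cyano group. In the product, `[H]/[O+:1]=[C-:7]/[C:3](C)(C#N)[C:4](N)=O`, the amide group has left C7 and now stands on C3, so C3 has four single bonds: to the methyl group, the cyano group, C4 and C7. In the drawing C7 keeps two neighbours only, C3 and O1, and it bears a formal negative charge next to a formal positive charge on O1. So C7-C3 drops to a single bond, and C7-O1 rises to a double bond.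

The amide carbon moves from one carbon atom to its direct neighbour. At the saddle point the reacting atoms C3, C4 and C7 form a ring of three atoms. The saddle point and the minima on both sides were optimised at B3LYP-D3(BJ)/def2-SVP, and every other level we name is a single point on those geometries.

What is open, then? How high is the barrier for this shift of the amide group? How much energy separates the two minima? And how does each number move when we change the level?

Before any energy goes on the board we fix our convention: unless something else is named, an energy here is an electronic energy at B3LYP-D3(BJ)/def2-SVP in the gas phase, and a barrier is counted from the minimum at the reactant end of the path.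

For the climb, the calculation gives a 77.9 kcal/mol barrier in electronic energy above the minimum at the reactant end of the path at B3LYP-D3(BJ)/def2-SVP in the gas phase. Next on the board we write a 78.4 kcal/mol barrier in electronic energy above the minimum at the reactant end of the path at B3LYP/def2-SVP//B3LYP-D3(BJ)/def2-SVP in the gas phase. Then the calculation gives a 75.8 kcal/mol barrier in electronic energy above the minimum at the reactant end of the path at M06-2X/def2-TZVP//B3LYP-D3(BJ)/def2-SVP in the gas phase. The fourth entry in our column is a 74.7 kcal/mol barrier in electronic energy above the minimum at the reactant end of the path at ωB97M-V/def2-TZVP//B3LYP-D3(BJ)/def2-SVP in the gas phase.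

Now the two ends of the path. The calculation gives a reaction energy of 62.4 kcal/mol in electronic energy between the minima at the two ends of the path at B3LYP-D3(BJ)/def2-SVP in the gas phase. Beside it we put a reaction energy of 63.0 kcal/mol in electronic energy between the minima at the two ends of the path at B3LYP/def2-SVP//B3LYP-D3(BJ)/def2-SVP in the gas phase. We then find a reaction energy of 57.9 kcal/mol in electronic energy between the minima at the two ends of the path at M06-2X/def2-TZVP//B3LYP-D3(BJ)/def2-SVP in the gas phase. The column closes with a reaction energy of 55.5 kcal/mol in electronic energy between the minima at the two ends of the path at ωB97M-V/def2-TZVP//B3LYP-D3(BJ)/def2-SVP in the gas phase.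

We turn to the shifts of the barrier, in the same order of levels. According to the calculation, going from B3LYP-D3(BJ)/def2-SVP to B3LYP/def2-SVP//B3LYP-D3(BJ)/def2-SVP, in electronic energy in the gas phase, moves the barrier, counted from the minimum at the reactant end of the path, by 0.4 kcal/mol, which counts as about the same. Moving along the board, going from B3LYP-D3(BJ)/def2-SVP to M06-2X/def2-TZVP//B3LYP-D3(BJ)/def2-SVP, in electronic energy in the gas phase, lowers the barrier, counted from the minimum at the reactant end of the path, by 2.2 kcal/mol. And for our final level, going from B3LYP-D3(BJ)/def2-SVP to ωB97M-V/def2-TZVP//B3LYP-D3(BJ)/def2-SVP, in electronic energy in the gas phase, lowers the barrier, counted from the minimum at the reactant end of the path, by 3.2 kcal/mol.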